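`C[C@:5](N)([OH:1])/[C:6](O)=[CH:8]\N`

The ring of four atoms in which the bonds change at the saddle point runs from C5 through O1, C6 and C8 back to C5, and the step as drawn is `C[C@:5](N)([OH:1])/[C:6](O)=[CH:8]\N>>C[C@@:5]1(N)[C@H:8](N)[C:6]1(O)[OH:1]`. A class here gathers steps in which the same bonds change; in this step a carbon-carbon bond forms, a carbon-oxygen bond forms, a carbon-oxygen bond breaks and a carbon-carbon double bond becomes a single bond; its fellow members are steps that start from one molecule, from a public data set, recomputed here. Membership goes by the changing bonds and by which of them share an atom, not by what else the molecule bears; the largest member has 10 non-hydrogen atoms. The reactant is an open-chain molecule with no ring, its backbone running from the methyl carbon through C5 and C6 to C8. C5 is a stereocentre and bears a methyl group, an amino group and the hydroxyl group whose oxygen is O1. C6 bears a second hydroxyl group and is joined to C8 by the double bond. C8 bears one hydrogen and an amino group. In the step, C5-O1 breaks and C6-O1 forms, with O1 keeping its hydrogen. C5-C8 forms between the two carbons that the chain held apart, and C6-C8 drops to a single bond. What is new in the product is a three-membered carbon ring of C5, C6 and C8. In that ring, C5 bears the methyl and amino groups, C6 bears two hydroxyl groups, and C8, now a stereocentre as drawn, bears one hydrogen and an amino group. One level throughout, B3LYP-D3(BJ)/def2-SVP, gas phase, geometries and harmonic frequencies included; in this class one molecule passes through the saddle point; each barrier is taken from the minimum at the reactant end of the path. Zero-point energy is what a molecule's vibrations keep at absolute zero; a barrier takes in its change from starting point to saddle point. In electronic energy the barrier is 56.5 kcal/mol, with zero-point energy 52.8 kcal/mol: this step's correction comes to -3.7 kcal/mol. Four in five of 120 counted steps of the class show a correction from -3.4 kcal/mol to -1.7 kcal/mol, median -2.5 kcal/mol; this step's correction lies under that range. The rule to carry over: electronic barrier less 2.5 kcal/mol gives the barrier with zero-point energy, within 0.9 kcal/mol for at least four in five counted steps. 56.5 kcal/mol less 2.5 kcal/mol leaves 54.0 kcal/mol; computed: 52.8 kcal/mol; the gap, 1.2 kcal/mol, lies outside the margin.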